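`C[Si](C)(C)[C:8]1=[CH:6][C:1](=[O:2])[C:9](=[O:4])[O:3]1>>C[Si](C)(C)[C:8]([CH:6]=[C:1]=[O:2])=[O:3].[C-:9]#[O+:4]`

`FC(F)[C:8]1=[CH:6][C:1](=[O:2])[C:9](=[O:4])[O:3]1>>FC(F)[C:8]([CH:6]=[C:1]=[O:2])=[O:3].[C-:9]#[O+:4]`

One class holds both reactions shown: taken from left to right as drawn, either one is a loss of carbon monoxide from a furan-2,3-dione to an alpha-oxoketene.

The same ring and the same small molecule appear in both reactions. On the left-hand side of the trimethylsilyl member and of the difluoromethyl member stands a single molecule, a five-membered ring of O3, C1, C6, C8 and C9, with O2 on C1 and O4 on C9. On the right-hand side of each stand two molecules: carbon monoxide, made up of C9 and O4, and an open chain that runs from O3 through C8 and C6 to C1 and ends in O2. Two bonds of the ring are gone, O3-C9 and C9-C1, and the right-hand side has no bond between atoms that were unbonded on the left. O3-C8 rises to a double bond. C1-C6 rises to a double bond. C6-C8 drops to a single bond. C9-O4 rises to a triple bond, drawn with a negative formal charge on C9 and a positive one on O4. The one group that is changed is the substituent on C8: a trimethylsilyl group, bonded through silicon, in the trimethylsilyl member, and a difluoromethyl group, bonded through its carbon, in the difluoromethyl member. On both sides of each reaction this group stands directly on C8, an atom whose bonds change.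

Neither kind of energy has structures of its own: structures and harmonic frequencies are those of B3LYP-D3(BJ)/def2-SVP; a reaction energy is, for both members, the difference between the separate, relaxed molecules of the two sides, left-hand side subtracted from right-hand side; lower means more negative or less positive, and a lower member is named only where the two differ by more than 1.0 kcal/mol; the four reaction energies are computed at B3LYP-D3(BJ)/def2-SVP for the gas phase; a molecule's zero-point-corrected energy takes in, beside the electronic energy, the energy that its harmonic vibrations keep at absolute zero.

The reaction energies in electronic energy are 24.3 kcal/mol (the trimethylsilyl member) and 16.5 kcal/mol (the difluoromethyl member); the difference comes to 7.8 kcal/mol, and the lower value belongs to the difluoromethyl member.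

In the zero-point-corrected energy the reaction energy of the trimethylsilyl member is 19.8 kcal/mol and that of the difluoromethyl member 12.1 kcal/mol; the difluoromethyl member's reaction energy is the lower of the two, by 7.7 kcal/mol.

The difluoromethyl member's reaction energy less the trimethylsilyl member's equals the energy of an exchange on paper, in which the difluoromethyl member's reaction runs forwards and the trimethylsilyl member's backwards.

Between electronic energy and the zero-point-corrected energy the shifts in reaction energy are -4.5 kcal/mol for the trimethylsilyl member, -4.4 kcal/mol for the difluoromethyl member; the difference was -7.8 kcal/mol and becomes -7.7 kcal/mol: a change of 0.1 kcal/mol.

For 341 pairs from 235 reactions of the class, one reaction energy shifts by 4.3 kcal/mol and a pair's difference by 0.1 kcal/mol (median sizes); in eight pairs out of ten the difference changes by 0.2 kcal/mol at most; of 196 pairs with a lower member in electronic energy, that member is still the lower in the zero-point-corrected energy in 193, the other one in none, and the call is too close in 3; this pair was itself counted.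

On a further pair from this class, carry the difference in electronic energy over unchanged; eight times out of ten the difference in the zero-point-corrected energy lies within 0.2 kcal/mol of that; the lower member stays the lower in 193 of 196 pairs that can be ranked; the 0.1 kcal/mol of a difference compares with 4.3 kcal/mol for a reaction energy on its own: at least double; the accuracy of the harmonic treatment is not what these counts test.

This pair: a change of 0.1 kcal/mol in the difference, within the 0.2 kcal/mol that covers eight pairs in ten; in electronic energy as in the zero-point-corrected energy, the lower reaction energy belongs to the difluoromethyl member.

How often such an estimate holds was counted on some computed cases of the class; for further cases it may hold less often.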